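The forecaster thought at once of a methyl shift inside a charge-separated molecule. It reasoned that the methyl carbon would have to leave the cationic nitrogen and attach to the carbanion carbon in a single step, with one carbon atom standing between the two.

What do the drawn structures show? The reactant is `C/[C-:4]=C(\O)[N+:2](C)(C)[CH3:6]`, with a formal negative charge on C4 and a formal positive charge on N2. The product is `C[C:4](=C(O)[N:2](C)C)[CH3:6]`, which carries no formal charge. Between the two pictures C6-C4 forms and C6-N2 breaks. The reacting atoms form a ring of four atoms at the transition state.

What did the forecaster make of the barrier? The forecaster pictured a methyl carbon that would bridge C4 and N2 at once, partly bonded to both. The forecaster judged such an arrangement to be costly, and it thought that the hydroxyl group and the methyl groups on nitrogen would do little to ease it. It reasoned that turning a charge-separated reactant into a neutral product should release much energy, and that this release should temper the cost. The barrier was therefore expected to be high.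

What did it say of the geometry? The forecaster expected the methyl carbon to stand about as far from its old partner as from its new one. The bond to nitrogen should be stretched beyond its length in the reactant, and the forecaster thought that the new bond to carbon should be the longer of the two. It argued that bonds between two carbons are longer than bonds between carbon and nitrogen, and that the energy release should pull the transition state somewhat toward the reactant side. On balance the forecaster judged the transition state to be central.

How does the saddle point look? The calculation gives lengths of 2.39 Å for C6-C4 and 2.04 Å for C6-N2 at the transition state. These distances are further from equal than the forecaster expected. A word on terms: by bond order is meant the Wiberg bond order in the IAO basis, by charge the IAO charge, at B3LYP-D3(BJ)/def2-SVP on the data set's geometries. The calculation finds a C6-C4 bond order of 0.45 at the transition state and a C6-N2 bond order of 0.43. On each bond's share of its change: C6-C4 has made 43% of its change in bond order, and C6-N2 has made 56% of its change in bond order. On the average of the two: the two forming and breaking bonds have made 49% of their change in bond order on average. The charges that the calculation gives are C4 with a charge of -0.32 e, C6 with a charge of -0.29 e and N2 with a charge of -0.07 e.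

How high is the climb? On the convention: barriers are counted from the reactant as the data set optimised it on its own; unless something else is named they are given in electronic energy, in the gas phase, at B3LYP-D3/TZVP. The RGD1 data set reports no path followed from this saddle point at a DFT level; it assigned the saddle point to this reaction with a trained classifier; the energies, at B3LYP-D3/TZVP, are the set's own, and the bond orders and charges are ours, at B3LYP-D3(BJ)/def2-SVP on the set's geometries. The calculation gives a barrier in electronic energy at B3LYP-D3/TZVP in the gas phase (above the reactant as the data set optimised it on its own) that comes to 33.2 kcal/mol. For the two sides it gives a -69.2 kcal/mol reaction energy in electronic energy at B3LYP-D3/TZVP in the gas phase (between the molecules of the two sides, each as the data set optimised it on its own). For the back reaction it gives a reverse barrier in electronic energy at B3LYP-D3/TZVP in the gas phase (above the product as the data set optimised it on its own) that comes to 102.5 kcal/mol.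

Now the verdicts, item by item. On the barrier: the blind forecast of 36.0 kcal/mol for the barrier in electronic energy at B3LYP-D3/TZVP in the gas phase (above the reactant as the data set optimised it on its own) came out 2.8 kcal/mol too high. On the bond to carbon: the blind forecast of 2.25 Å for C6-C4 at the transition state came out 0.14 Å too short, which counts as a hit. On the bond to nitrogen: the forecast of 2.10 Å for C6-N2 came out 0.06 Å too long, which counts as a hit. On the position of the transition state: the blind forecast that the transition state would be central holds: this is a central transition state.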